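`CC(C)(C)[C@:5]1([N+:8](=[O:4])[O-:9])CCC[CH2:7]1`

On the left of the drawn step, C5 is a ring carbon without hydrogen: it bears a tert-butyl group and a nitro group, whose nitrogen is N8 and whose oxygens are O4 and O9. Adjacent to it in the five-membered carbocycle stands C7, a methylene carbon that carries H7. The step as drawn is `CC(C)(C)[C@:5]1([N+:8](=[O:4])[O-:9])CCC[CH2:7]1>>CC(C)(C)[C:5]1=[CH:7]CCC1.[N:8](=[O:4])[OH:9]`. As drawn, from left to right, this step is a five-centre loss of nitrous acid from a nitroalkane. On the right, the tert-butyl group remains on C5, the ring keeps its five carbons, and the former H7 is bound to O9. Reading across, C5-N8 breaks, H7-C7 breaks, H7-O9 forms and C5-C7 rises to a double bond.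

The forecaster reasoned that one concerted transfer would have to pay for a carbon-hydrogen bond and a carbon-nitrogen bond, and mistook the latter, which in a nitroalkane is comparatively weak, for a strong bond. It expected a partly positive tertiary centre at C5 to ease the loss of the nitro group. The tert-butyl group should also gain once C5 becomes trigonal in the alkene. The ring should hold H7 within reach of O9, and that would lower the barrier against a simple primary nitroalkane. For the overall balance, the forecaster reasoned that trading those two bonds for a carbon-carbon pi bond and an oxygen-hydrogen bond would cost energy. It expected the trisubstituted alkene and the relieved quaternary centre to pull that balance closer to neutral.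

For this saddle point the discussion quotes several barriers, each with its own zero and level. Unless something else is named, an energy here is an electronic energy at ωB97M-V/def2-TZVP on geometries from B3LYP-D3(BJ)/def2-SVP in the gas phase, and a barrier is counted from the reactant at its lowest located minimum. The calculation arrives at a barrier in electronic energy above the reactant at its lowest located minimum at ωB97M-V/def2-TZVP//B3LYP-D3(BJ)/def2-SVP in the gas phase that comes to 39.3 kcal/mol. The blind forecast of 40.0 kcal/mol for the barrier in electronic energy above the reactant at its lowest located minimum at ωB97M-V/def2-TZVP//B3LYP-D3(BJ)/def2-SVP in the gas phase was 0.7 kcal/mol too high, which counts as a hit. A second starting point is available, and from it the count yields a barrier in electronic energy above the minimum at the reactant end of the path at ωB97M-V/def2-TZVP//B3LYP-D3(BJ)/def2-SVP in the gas phase that comes to 39.1 kcal/mol.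

With other levels on the same geometries, the barrier in electronic energy above the reactant at its lowest located minimum in the gas phase, always with the saddle point and the minima on both sides as optimised at B3LYP-D3(BJ)/def2-SVP, comes to 36.8 kcal/mol at B3LYP-D3(BJ)/def2-SVP, 36.9 kcal/mol at B3LYP/6-31G(d), 38.9 kcal/mol at ωB97X-D/def2-TZVP and 39.3 kcal/mol at ωB97M-V/def2-TZVP. Two of these levels have their shifts stated separately. Set against B3LYP-D3(BJ)/def2-SVP, B3LYP/6-31G(d)//B3LYP-D3(BJ)/def2-SVP moves the barrier, counted from the reactant at its lowest located minimum, by 0.1 kcal/mol, which counts as about the same, both in electronic energy in the gas phase. Set against B3LYP-D3(BJ)/def2-SVP, ωB97X-D/def2-TZVP//B3LYP-D3(BJ)/def2-SVP raises the barrier, counted from the reactant at its lowest located minimum, by 2.1 kcal/mol, both in electronic energy in the gas phase.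

Continuum media come last. Going from the gas phase to the SMD (solvation model based on density) continuum model of acetonitrile at B3LYP-D3(BJ)/def2-SVP, in electronic energy, moves the barrier, counted from the reactant at its lowest located minimum, by 0.9 kcal/mol, which counts as about the same. Then, going from the gas phase to a conductor-like polarizable continuum model of toluene at B3LYP-D3(BJ)/def2-SVP, in electronic energy, moves the barrier, counted from the reactant at its lowest located minimum, by 0.5 kcal/mol, which counts as about the same, and going from the gas phase to the SMD (solvation model based on density) continuum model of toluene at B3LYP-D3(BJ)/def2-SVP, in electronic energy, moves the barrier, counted from the reactant at its lowest located minimum, by 0.6 kcal/mol, which counts as about the same.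

Where the step leads is the remaining question. The path closes with an 11.0 kcal/mol reaction energy in electronic energy between the minima at the two ends of the path at ωB97M-V/def2-TZVP//B3LYP-D3(BJ)/def2-SVP in the gas phase. The geometry's own level has a 13.9 kcal/mol reaction energy in electronic energy between the minima at the two ends of the path at B3LYP-D3(BJ)/def2-SVP in the gas phase. The products stand at an 18.2 kcal/mol reaction energy in electronic energy between the separate, relaxed molecules of the two sides at ωB97M-V/def2-TZVP//B3LYP-D3(BJ)/def2-SVP in the gas phase. The blind forecast of 2.0 kcal/mol for the reaction energy in electronic energy between the separate, relaxed molecules of the two sides at ωB97M-V/def2-TZVP//B3LYP-D3(BJ)/def2-SVP in the gas phase was 16.2 kcal/mol too low.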